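In the azide `C=CC[N:4]=[N+:3]=[N-:7]` the substituted nitrogen N4 carries an allyl group through a methylene link, N3 is the central nitrogen with the formal positive charge, and N7 is the free terminus with the formal negative charge. In the alkene `[CH2:5]=[C:2](C)[N+](=O)[O-]` the carbon C2 bears a methyl group and a nitro group, while C5 is a bare methylene end. In the product `C=CC[N:4]1[CH2:5][C@@:2](C)([N+](=O)[O-])[N:7]=[N:3]1` a five-membered ring has closed. N4-C5 forms and N7-C2 forms, and C5-C2 and N4-N3 drop to single bonds.

The forecaster reasoned that the nitro group would leave the alkene short of electrons, so that donation from the azide should be the leading interaction. It mistook the terminal nitrogen for the nucleophilic end of the dipole, which in an azide is the substituted nitrogen, and it thought that the methylene carbon should be the electrophilic end of the alkene. Because of that mistake about the azide, the pairing drawn here was expected to be the electronically less natural one. The forecaster judged that the allyl-bearing nitrogen would have an easier approach to the methylene end, and it expected this to make up only part of the supposed cost. For the reaction energy the forecaster argued that two new single bonds would replace two pi bonds, and it expected the delocalisation lost in the azide and the quaternary ring carbon to take something back.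

A convention comes before any energy: barriers are counted from the separated molecules; unless something else is named they are given in electronic energy, in the gas phase, at ωB97M-V/def2-TZVP//B3LYP-D3(BJ)/def2-SVP. For this saddle point the calculation gives a barrier of 15.5 kcal/mol in electronic energy above the separated molecules at ωB97M-V/def2-TZVP//B3LYP-D3(BJ)/def2-SVP in the gas phase. The blind forecast of 22.0 kcal/mol for the barrier in electronic energy above the separated molecules at ωB97M-V/def2-TZVP//B3LYP-D3(BJ)/def2-SVP in the gas phase was 6.5 kcal/mol too high. Across the whole step the calculation finds a reaction energy of -31.1 kcal/mol in electronic energy between the separate, relaxed molecules of the two sides at ωB97M-V/def2-TZVP//B3LYP-D3(BJ)/def2-SVP in the gas phase. On that second quantity, the blind forecast of -28.0 kcal/mol for the reaction energy in electronic energy between the separate, relaxed molecules of the two sides at ωB97M-V/def2-TZVP//B3LYP-D3(BJ)/def2-SVP in the gas phase was 3.1 kcal/mol too high.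

The same saddle point can be quoted in other kinds of energy. Zero-point energy is the vibrational energy that a molecule keeps even in its lowest vibrational state. Once it is included, the result is a barrier of 16.8 kcal/mol in electronic energy with zero-point energy above the separated molecules at ωB97M-V/def2-TZVP//B3LYP-D3(BJ)/def2-SVP in the gas phase. The thermal terms then lead to a barrier of 16.1 kcal/mol in enthalpy above the separated molecules at ωB97M-V/def2-TZVP//B3LYP-D3(BJ)/def2-SVP in the gas phase. Next comes a barrier of 30.6 kcal/mol in free energy (harmonic, 1 atm) above the separated molecules at ωB97M-V/def2-TZVP//B3LYP-D3(BJ)/def2-SVP in the gas phase. With the low modes treated differently one has a barrier of 30.5 kcal/mol in free energy (low modes after Grimme, 1 atm) above the separated molecules at ωB97M-V/def2-TZVP//B3LYP-D3(BJ)/def2-SVP in the gas phase. The other standard state yields a barrier of 28.7 kcal/mol in free energy (harmonic, 1 M) above the separated molecules at ωB97M-V/def2-TZVP//B3LYP-D3(BJ)/def2-SVP in the gas phase.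

The level of theory can be varied as well: on the geometries optimised at B3LYP-D3(BJ)/def2-SVP, the saddle point's and those of the minima on both sides, the barrier in electronic energy above the separated molecules in the gas phase comes to 8.3 kcal/mol at B3LYP-D3(BJ)/def2-SVP, 13.5 kcal/mol at M06-2X/6-311+G(d,p), 14.5 kcal/mol at ωB97X-D/6-311+G(d,p) and 15.5 kcal/mol at ωB97M-V/def2-TZVP. Against the geometry's own level, going from B3LYP-D3(BJ)/def2-SVP to M06-2X/6-311+G(d,p)//B3LYP-D3(BJ)/def2-SVP, in electronic energy in the gas phase, raises the barrier, counted from the separated molecules, by 5.2 kcal/mol. Likewise, going from B3LYP-D3(BJ)/def2-SVP to ωB97X-D/6-311+G(d,p)//B3LYP-D3(BJ)/def2-SVP, in electronic energy in the gas phase, raises the barrier, counted from the separated molecules, by 6.3 kcal/mol.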